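`CC(C)[C:1]#[N+:9][O-:2].c1csc([C:7]#[CH:4])c1`

One group separates the two reactions: the substituent on C7 of the alkyne is a 2-thienyl group in one member and a trifluoromethyl group in the other. The 2-thienyl group is a ring of five atoms, four carbons and one sulfur, joined to C7 through the ring carbon next to sulfur; the trifluoromethyl group is a single carbon bearing three fluorine atoms. The partner `CC(C)[C:1]#[N+:9][O-:2]`, with its isopropyl group on C1, is common to both reactions. The 2-thienyl member is drawn as `CC(C)[C:1]#[N+:9][O-:2].c1csc([C:7]#[CH:4])c1>>CC(C)[c:1]1[n:9][o:2][cH:4][c:7]1-c1cccs1`, and the trifluoromethyl member as `CC(C)[C:1]#[N+:9][O-:2].FC(F)(F)[C:7]#[CH:4]>>CC(C)[c:1]1[n:9][o:2][cH:4][c:7]1C(F)(F)F`. In each reaction, two bonds form: C1-C7 and O2-C4. The atoms C1, N9, O2, C4 and C7 then make up the ring of five in the product. The varied group stands directly on an atom that gains a bond, while C4, at the other end of the triple bond, carries a hydrogen. No bond of either group forms or breaks as drawn.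

This leaves three open questions. How high is the barrier with each group? How far has each new bond come at the transition state? Where does each reaction end?

Energies are given in electronic energy at ωB97M-V/def2-TZVP//B3LYP-D3(BJ)/def2-SVP in the gas phase and a barrier is counted from the separated molecules, unless something else is named. For the barrier itself, from the trifluoromethyl member to the 2-thienyl member the barrier in electronic energy above the separated molecules at ωB97M-V/def2-TZVP//B3LYP-D3(BJ)/def2-SVP in the gas phase goes up by 4.9 kcal/mol, from 9.5 kcal/mol to 14.4 kcal/mol.

The transition states come next, and by bond order is meant the Wiberg bond order in the IAO basis, at B3LYP-D3(BJ)/def2-SVP. Along the reaction path, the transition state is early in both members. The bond closing on C7, the atom that carries the varied group, is C1-C7. Then comes O2-C4, closing on the carbon that carries the hydrogen. What do the two members show for these bonds? The two members are about the same in the mean share of their change in bond order that the two forming bonds have made, the share of its change in bond order that C1-C7 has made, the share of its change in bond order that O2-C4 has made and the synchronicity, all at the transition state.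

Which new bond is further along inside each member? C1-C7 and O2-C4 are about equally far along at the transition state of the trifluoromethyl member. Likewise, at the transition state of the 2-thienyl member, O2-C4 and C1-C7 are about equally far along.

The end of the step remains, with the new ring closed and the varied group still on C7. Here the reaction energy in electronic energy between the separate, relaxed molecules of the two sides at ωB97M-V/def2-TZVP//B3LYP-D3(BJ)/def2-SVP in the gas phase for the trifluoromethyl member, -89.6 kcal/mol, is lower than that for the 2-thienyl member, -81.9 kcal/mol.

For the same two transition states, the barrier in electronic energy above the separated molecules at B3LYP-D3(BJ)/def2-SVP in the gas phase for the 2-thienyl member, 10.2 kcal/mol, is higher than that for the trifluoromethyl member, 4.7 kcal/mol.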